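I look at the drawing: `CC(=O)[N-:8]/[N+:7](C)=[N:1]/C.CO[C:5](C)=[CH2:3]>>CO[C@@:5]1(C)[N:1](C)[N:7](C)[N:8](C(C)=O)[CH2:3]1`. N8 carries the acetyl group and the formal negative charge. N7 stands in the middle of the three nitrogens, with a methyl group and the formal positive charge. N1 carries a methyl group and is double-bonded to N7. In the other molecule, C5 carries a methoxy group and a methyl group and is double-bonded to C3, and C3 is a methylene end.

As drawn, from left to right, this step is a 1,3-dipolar cycloaddition of an azimine to an alkene.

I go through the bonds. N1-C5 forms. N8-C3 forms. N1-N7 drops to a single bond. C5-C3 drops to a single bond. Now I check the product as drawn: C5, N1, N7, N8 and C3 make up a five-membered ring. N1 and N7 keep their methyl groups, N8 keeps its acetyl group, and C5 keeps both of its groups. Both formal charges are gone.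

Now the saddle point. The calculation locates an exo transition state, with methyl as the reference group. That saddle point and the minima on both sides were optimised at B3LYP-D3(BJ)/def2-SVP in the gas phase. Every other level here is a single point on those geometries.

I have three questions. Which way does each other level shift the barrier, and by how much? How high is the barrier at each level? And what is the reaction energy at each? I fix my order now: M06-2X/6-31G(d), then M06-2X/6-311+G(d,p), then ωB97X-D/def2-TZVP. Energies are given in electronic energy at B3LYP-D3(BJ)/def2-SVP in the gas phase, unless something else is named, and a barrier is counted from the separated molecules.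

The shifts come first, each counted from the geometry's own level. In electronic energy in the gas phase, the change from B3LYP-D3(BJ)/def2-SVP to M06-2X/6-31G(d)//B3LYP-D3(BJ)/def2-SVP raises the barrier, counted from the separated molecules, by 3.4 kcal/mol. I keep the same method name and turn to the other basis set. In electronic energy in the gas phase, the change from B3LYP-D3(BJ)/def2-SVP to M06-2X/6-311+G(d,p)//B3LYP-D3(BJ)/def2-SVP raises the barrier, counted from the separated molecules, by 6.2 kcal/mol. Now I leave that method name for the last level on my list. In electronic energy in the gas phase, the change from B3LYP-D3(BJ)/def2-SVP to ωB97X-D/def2-TZVP//B3LYP-D3(BJ)/def2-SVP raises the barrier, counted from the separated molecules, by 9.6 kcal/mol.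

With the shifts in hand, I write down the barriers themselves. My starting point is a barrier in electronic energy above the separated molecules at B3LYP-D3(BJ)/def2-SVP in the gas phase that comes to 11.0 kcal/mol. In the order I fixed, the next entry is a barrier in electronic energy above the separated molecules at M06-2X/6-31G(d)//B3LYP-D3(BJ)/def2-SVP in the gas phase that comes to 14.4 kcal/mol. Then I write down a barrier in electronic energy above the separated molecules at M06-2X/6-311+G(d,p)//B3LYP-D3(BJ)/def2-SVP in the gas phase that comes to 17.2 kcal/mol. My list closes with a barrier in electronic energy above the separated molecules at ωB97X-D/def2-TZVP//B3LYP-D3(BJ)/def2-SVP in the gas phase that comes to 20.6 kcal/mol.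

One question is left: how far apart do the two ends of the step lie? I start again from the geometry's own level, with a reaction energy of -42.2 kcal/mol in electronic energy between the separate, relaxed molecules of the two sides at B3LYP-D3(BJ)/def2-SVP in the gas phase. My list goes on with a reaction energy of -49.6 kcal/mol in electronic energy between the separate, relaxed molecules of the two sides at M06-2X/6-31G(d)//B3LYP-D3(BJ)/def2-SVP in the gas phase. Then comes a reaction energy of -45.0 kcal/mol in electronic energy between the separate, relaxed molecules of the two sides at M06-2X/6-311+G(d,p)//B3LYP-D3(BJ)/def2-SVP in the gas phase. The final entry is a reaction energy of -40.8 kcal/mol in electronic energy between the separate, relaxed molecules of the two sides at ωB97X-D/def2-TZVP//B3LYP-D3(BJ)/def2-SVP in the gas phase.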